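`[CH3:9][OH:6].COC(=O)C[N:3]=[CH2:8]>>[CH2:9]=[O:6].COC(=O)C[NH:3][CH3:8]`

`[CH3:9][OH:6].Clc1ccc([N:3]=[CH2:8])cc1>>[CH2:9]=[O:6].Clc1ccc([NH:3][CH3:8])cc1`

One class holds both reactions shown: taken from left to right as drawn, either one is an uncatalysed transfer of two hydrogens from an alcohol to an imine.

Both reactions have the same alcohol on the left-hand side, `[CH3:9][OH:6]`, in which C9 carries O6 and H9, and O6 carries H6. Both have the same carbonyl compound on the right-hand side, `[CH2:9]=[O:6]`. The other molecule on the left-hand side is an imine, `[CH2:8]=[N:3]CC(=O)OC` in the (methoxycarbonyl)methyl member and `[CH2:8]=[N:3]c1ccc(Cl)cc1` in the 4-chlorophenyl member, with a double bond between N3 and the methylene end C8. The other molecule on the right-hand side is an amine, `[CH3:8][NH:3]CC(=O)OC` in the (methoxycarbonyl)methyl member and `[CH3:8][NH:3]c1ccc(Cl)cc1` in the 4-chlorophenyl member. The right-hand side has two bonds that the left-hand side lacks: H9-C8 and H6-N3. H9-C9 and O6-H6 are gone. C9-O6 rises to a double bond, and C8-N3 drops to a single bond. The one group that is changed stands on N3. In the (methoxycarbonyl)methyl member, N3 bears a methylene carbon that carries the ester group; in the 4-chlorophenyl member, N3 bears a ring carbon, with the chlorine para to N3. On both sides of each reaction this group sits directly on N3, an atom whose bonds change, and N3 stands between the group and C8.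

Lower means more negative or less positive, and a lower member is named only where the two differ by more than 1.0 kcal/mol; the reaction energies compared come from the single level B3LYP-D3(BJ)/def2-SVP, for the gas phase; the four numbers rest on the structures optimised at B3LYP-D3(BJ)/def2-SVP, on which the harmonic frequencies are computed at the same level; for both members the reaction energy is taken between the separate, relaxed molecules of the two sides, right-hand side less left-hand side; free energy is meant at 298.15 K, with each molecule as an ideal gas at 1 atm. The (methoxycarbonyl)methyl member's reaction energy in electronic energy amounts to -8.3 kcal/mol, the 4-chlorophenyl member's to -9.2 kcal/mol; neither is named as the lower, since 0.9 kcal/mol is too close to call. For the reaction energy in free energy the calculation returns -7.4 kcal/mol for the (methoxycarbonyl)methyl member and -9.1 kcal/mol for the 4-chlorophenyl member: a difference of 1.7 kcal/mol, and the 4-chlorophenyl member lies lower. On paper, the 4-chlorophenyl member's reaction forwards and the (methoxycarbonyl)methyl member's backwards add up to an exchange, whose energy is the 4-chlorophenyl member's reaction energy less the (methoxycarbonyl)methyl member's. From electronic energy to free energy, +0.9 kcal/mol is the shift of the (methoxycarbonyl)methyl member's reaction energy and +0.1 kcal/mol that of the 4-chlorophenyl member's: the difference goes from -0.9 kcal/mol to -1.7 kcal/mol, a change of 0.8 kcal/mol. From 123 reactions of this class 133 pairs were formed and counted: one reaction energy shifts by 0.5 kcal/mol and a pair's difference by 0.3 kcal/mol (median sizes); in eight pairs out of ten the difference changes by 0.8 kcal/mol at most; of 91 pairs with a lower member in electronic energy, that member is still the lower in free energy in 87, the other one in none, and the call is too close in 4; this pair was itself counted. Given a further pair from this class, take the difference as it stands in electronic energy and use that value in free energy: eight pairs out of ten stay within 0.8 kcal/mol; of the 91 ranked pairs the ranking survives in 87; the 0.3 kcal/mol of a difference compares with 0.5 kcal/mol for a reaction energy on its own: larger, though not double; agreement between the two settings is counted; the accuracy of the harmonic treatment is a separate matter. Carried over unchanged, this pair's difference would be off by 0.8 kcal/mol, within the 0.8 kcal/mol allowed; no ranking can be given in electronic energy; in free energy the 4-chlorophenyl member is the lower.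

How often such an estimate holds was counted on some computed cases of the class; for further cases it may hold less often.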